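Let us put the two structures on the board, `C=[C:1](C)[C:8](=O)/[CH:6]=[CH:3]\O` on the left and `C=[C:1](C)[C@@H:3](O)[CH:6]=[C:8]=O` on the right. On seeing them, the forecaster thought of a thermal shift of a carbon group from one terminus of a three-carbon unit to the other. The forecaster pictured C1 bridging C8 and C3 over C6, holding on to both termini at once in a four-centre arrangement. The forecaster judged such an arrangement to be electronically unfavourable, so a high barrier was expected.

What can we read off the drawings ourselves? C1 is the substituted carbon of the isopropenyl group. In the reactant it is bonded to the carbonyl carbon C8; in the product it is bonded to C3, the carbon that bears the hydroxyl group. The bond C1-C3 forms and the bond C8-C1 breaks. C8-C6 rises to a double bond, which gives the ketene end of the product. C3-C6 drops to a single bond. The reacting atoms C1, C8, C6 and C3 make up a ring of four atoms at the saddle point, and no hydrogen changes its place.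

Back to the forecast. The forecaster reasoned that the substituents would help only a little. It thought that the alkenyl pi system of the migrating carbon could steady the two partial bonds, and it thought that the hydroxyl group would push density toward C3 and so assist the new bond. The forecaster argued that the carbonyl oxygen would take up density as the old bond loosens. The forecaster held that the four-centre geometry would keep both partial bonds alike in length, with the new bond expected to be the somewhat longer of the two. From that roughly symmetric bridge the forecaster concluded that the transition state should be central.

Now we turn to the geometry of the saddle point, where the calculation gives C1-C3 at 2.01 Å and C8-C1 at 1.75 Å at the transition state. For what comes next we need a convention: bond orders are Wiberg bond orders in the IAO basis and charges are IAO charges, at B3LYP-D3(BJ)/def2-SVP on the data set's geometries. On how far each of the two bonds has come: C1-C3 has made 45% of its change in bond order at the transition state, and C8-C1 has made 38% of its change in bond order. In the two ring bonds that stay, the calculation gives C8-C6 with a bond order of 1.46 and C3-C6 with a bond order of 1.10.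

How high is the saddle point? Before any energy goes on the board we write down that energies are given in electronic energy at B3LYP-D3/TZVP in the gas phase, unless something else is named, and a barrier is counted from the reactant as the data set optimised it on its own. The energies are the RGD1 data set's own, at B3LYP-D3/TZVP; the set assigned the saddle point to this reaction with a trained classifier and reports no path followed from it at a DFT level; bond orders and charges are ours, at B3LYP-D3(BJ)/def2-SVP on the data set's geometries. For the forward direction the calculation gives a barrier of 75.4 kcal/mol in electronic energy at B3LYP-D3/TZVP in the gas phase (above the reactant as the data set optimised it on its own). Between the two sides it gives a reaction energy of 21.4 kcal/mol in electronic energy at B3LYP-D3/TZVP in the gas phase (between the molecules of the two sides, each as the data set optimised it on its own). For the back reaction it gives a reverse barrier of 54.0 kcal/mol in electronic energy at B3LYP-D3/TZVP in the gas phase (above the product as the data set optimised it on its own).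

Now we go through the verdicts one by one. On the height: the blind forecast of 46.0 kcal/mol for the barrier in electronic energy at B3LYP-D3/TZVP in the gas phase (above the reactant as the data set optimised it on its own) came out 29.4 kcal/mol too low. On the new bond: the blind forecast of 2.15 Å for C1-C3 at the transition state came out 0.14 Å too long, which counts as a hit. On the old bond: the forecast of 2.10 Å for C8-C1 came out 0.35 Å too long. On the look of the saddle point: the blind forecast that the transition state would be central holds: this is a central transition state.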